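`CO[C@@H]1[C@@H](C#N)[C@H:7]2[N:8]=[N:2][C@:9]1(C)[N:1]=[N:5]2`

Start with what sits on the cage. C9 carries a methyl group, and the ring carbon next to it carries a methoxy group. C7 carries a hydrogen, and its ring neighbour carries the cyano group. Two nitrogen-nitrogen double bonds, N8-N2 and N1-N5, bridge C7 and C9.

The step runs `CO[C@@H]1[C@@H](C#N)[C@H:7]2[N:8]=[N:2][C@:9]1(C)[N:1]=[N:5]2>>CO[C@@H]1[C@@H](C#N)[CH:7]=[N:8][N:2]=[C:9]1C.[N:5]#[N:1]`.

The step drawn here, read from left to right, is a retro-Diels-Alder loss of dinitrogen from the bicyclic adduct of an azine and an alkene.

As drawn, C9-N1 and N5-C7 break, and N1 and N5 leave as dinitrogen. C9-N2 and C7-N8 rise to double bonds. N8-N2 drops to a single bond.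

What would a chemist guess from the drawing alone? The forecaster reasoned that the N1-N5 unit would already be on its way to a triple bond. It expected a barrier under that of a typical case breaking carbon-carbon bonds. The forecaster thought the locked cage would add a little to that. For the overall energy, the forecaster argued that a nitrogen-nitrogen triple bond and two carbon-nitrogen double bonds should outweigh the bonds that would be lost. It expected a strongly downhill reaction with conjugation gained in the new ring.

So how high is the climb? Here the level is ωB97M-V/def2-TZVP//B3LYP-D3(BJ)/def2-SVP in the gas phase, energies are told in electronic energy and a barrier is measured from the reactant at its lowest located minimum, save where something else is named. The calculation puts this step at a barrier of 11.8 kcal/mol in electronic energy above the reactant at its lowest located minimum at ωB97M-V/def2-TZVP//B3LYP-D3(BJ)/def2-SVP in the gas phase.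

The blind forecast of 22.0 kcal/mol for the barrier in electronic energy above the reactant at its lowest located minimum at ωB97M-V/def2-TZVP//B3LYP-D3(BJ)/def2-SVP in the gas phase was 10.2 kcal/mol too high.

That figure is bare electronic energy, and a working chemist will want to know what the other kinds of energy make of it. Zero-point energy is the vibrational energy that a molecule keeps even at absolute zero. Counting that term, the step comes to a barrier of 9.9 kcal/mol in electronic energy with zero-point energy above the reactant at its lowest located minimum at ωB97M-V/def2-TZVP//B3LYP-D3(BJ)/def2-SVP in the gas phase. Enthalpy gives a barrier of 10.2 kcal/mol in enthalpy above the reactant at its lowest located minimum at ωB97M-V/def2-TZVP//B3LYP-D3(BJ)/def2-SVP in the gas phase. The harmonic treatment yields a barrier of 9.6 kcal/mol in free energy (harmonic, 1 atm) above the reactant at its lowest located minimum at ωB97M-V/def2-TZVP//B3LYP-D3(BJ)/def2-SVP in the gas phase. Treating the low modes after Grimme yields a barrier of 9.7 kcal/mol in free energy (low modes after Grimme, 1 atm) above the reactant at its lowest located minimum at ωB97M-V/def2-TZVP//B3LYP-D3(BJ)/def2-SVP in the gas phase. The other standard state comes next. There the harmonic treatment has a barrier of 9.6 kcal/mol in free energy (harmonic, 1 M) above the reactant at its lowest located minimum at ωB97M-V/def2-TZVP//B3LYP-D3(BJ)/def2-SVP in the gas phase. The Grimme treatment has a barrier of 9.7 kcal/mol in free energy (low modes after Grimme, 1 M) above the reactant at its lowest located minimum at ωB97M-V/def2-TZVP//B3LYP-D3(BJ)/def2-SVP in the gas phase.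

Next, the choice of level. Level after level on the same structures (the saddle point and the minima on both sides, from B3LYP-D3(BJ)/def2-SVP), the barrier in electronic energy above the reactant at its lowest located minimum in the gas phase reads 8.9 kcal/mol at B3LYP-D3(BJ)/def2-SVP, 10.6 kcal/mol at M06-2X/6-311+G(d,p), 12.2 kcal/mol at PBE0-D3(BJ)/def2-SVP, 12.0 kcal/mol at ωB97X-D/6-311+G(d,p) and 11.8 kcal/mol at ωB97M-V/def2-TZVP. Set against the level of the geometries, going from B3LYP-D3(BJ)/def2-SVP to M06-2X/6-311+G(d,p)//B3LYP-D3(BJ)/def2-SVP, in electronic energy in the gas phase, raises the barrier, counted from the reactant at its lowest located minimum, by 1.7 kcal/mol. In the same comparison, going from B3LYP-D3(BJ)/def2-SVP to PBE0-D3(BJ)/def2-SVP//B3LYP-D3(BJ)/def2-SVP, in electronic energy in the gas phase, raises the barrier, counted from the reactant at its lowest located minimum, by 3.3 kcal/mol. The third comparison is this one: going from B3LYP-D3(BJ)/def2-SVP to ωB97X-D/6-311+G(d,p)//B3LYP-D3(BJ)/def2-SVP, in electronic energy in the gas phase, raises the barrier, counted from the reactant at its lowest located minimum, by 3.1 kcal/mol.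

Now to where the step leads, with dinitrogen gone from the ring.

The path ends with a reaction energy of -38.3 kcal/mol in electronic energy between the minima at the two ends of the path at ωB97M-V/def2-TZVP//B3LYP-D3(BJ)/def2-SVP in the gas phase. The geometry's own level has a reaction energy of -36.9 kcal/mol in electronic energy between the minima at the two ends of the path at B3LYP-D3(BJ)/def2-SVP in the gas phase. The free molecules show a reaction energy of -36.6 kcal/mol in electronic energy between the separate, relaxed molecules of the two sides at ωB97M-V/def2-TZVP//B3LYP-D3(BJ)/def2-SVP in the gas phase.

The blind forecast of -56.0 kcal/mol for the reaction energy in electronic energy between the separate, relaxed molecules of the two sides at ωB97M-V/def2-TZVP//B3LYP-D3(BJ)/def2-SVP in the gas phase was 19.4 kcal/mol too low.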